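In the reactant `F[C:1](=[CH2:7])/[CH:8]=[CH:2]\[CH3:3]` the fluorine sits on C1, which also carries the terminal methylene C7 and is joined to C8. C8 and C2 make up the inner double bond, and C2 bears the methyl carbon C3, from which H3 departs. The two ends of the reacting chain are thus a methyl group and a methylene group, and the fluorine stands next to the end that receives the hydrogen.

The product `F/[C:1]([CH3:7])=[CH:8]/[CH:2]=[CH2:3]` tells what has to happen. H3-C3 breaks and H3-C7 forms, so that C7 becomes a methyl group and C3 a terminal methylene. Along the carbon chain, C3-C2 rises to a double bond and C1-C7 drops to a single bond. In the same step C8-C1 rises to a double bond, and C2-C8 drops to a single bond. The fluorine stays on C1 throughout. The overall change reads `F[C:1](=[CH2:7])/[CH:8]=[CH:2]\[CH3:3]>>F/[C:1]([CH3:7])=[CH:8]/[CH:2]=[CH2:3]`.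

The saddle point and the minima on both sides were optimised at B3LYP-D3(BJ)/def2-SVP, and the other levels are single points on those geometries. Two things are open. How high is the barrier of this hydrogen shift? By how much does the number differ once another level is applied to the same structures? A convention comes before any energy: unless something else is named, an energy here is an electronic energy at B3LYP-D3(BJ)/def2-SVP in the gas phase, and a barrier is counted from the reactant at its lowest located minimum.

The shifts come first, taken level by level. With the dispersion term and the basis set both changed, going from B3LYP-D3(BJ)/def2-SVP to B3LYP/6-31G(d)//B3LYP-D3(BJ)/def2-SVP, in electronic energy in the gas phase, raises the barrier, counted from the reactant at its lowest located minimum, by 2.5 kcal/mol. For the next level, going from B3LYP-D3(BJ)/def2-SVP to M06-2X/def2-TZVP//B3LYP-D3(BJ)/def2-SVP, in electronic energy in the gas phase, raises the barrier, counted from the reactant at its lowest located minimum, by 2.5 kcal/mol. Then, going from B3LYP-D3(BJ)/def2-SVP to ωB97M-V/def2-TZVP//B3LYP-D3(BJ)/def2-SVP, in electronic energy in the gas phase, raises the barrier, counted from the reactant at its lowest located minimum, by 2.4 kcal/mol. Two levels remain that share a functional and differ in basis set. For one of them, going from B3LYP-D3(BJ)/def2-SVP to ωB97X-D/6-311+G(d,p)//B3LYP-D3(BJ)/def2-SVP, in electronic energy in the gas phase, raises the barrier, counted from the reactant at its lowest located minimum, by 1.7 kcal/mol. For the other, going from B3LYP-D3(BJ)/def2-SVP to ωB97X-D/def2-TZVP//B3LYP-D3(BJ)/def2-SVP, in electronic energy in the gas phase, raises the barrier, counted from the reactant at its lowest located minimum, by 1.9 kcal/mol.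

These statements concern this one saddle point and these levels only; nothing about which value is right can be read from them. As for the barriers themselves, in the same order of levels, on the geometries optimised at B3LYP-D3(BJ)/def2-SVP, the saddle point's and those of the minima on both sides, the barrier in electronic energy above the reactant at its lowest located minimum in the gas phase comes to 35.8 kcal/mol at B3LYP-D3(BJ)/def2-SVP, 38.3 kcal/mol at B3LYP/6-31G(d), 38.4 kcal/mol at M06-2X/def2-TZVP, 38.2 kcal/mol at ωB97M-V/def2-TZVP, 37.5 kcal/mol at ωB97X-D/6-311+G(d,p) and 37.7 kcal/mol at ωB97X-D/def2-TZVP.

The energy of the product relative to the reactant is a separate question. The geometry's own level yields a reaction energy in electronic energy between the separate, relaxed molecules of the two sides at B3LYP-D3(BJ)/def2-SVP in the gas phase that comes to -1.7 kcal/mol. A single-point evaluation yields a reaction energy in electronic energy between the separate, relaxed molecules of the two sides at B3LYP/6-31G(d)//B3LYP-D3(BJ)/def2-SVP in the gas phase that comes to -1.6 kcal/mol. The following level has a reaction energy in electronic energy between the separate, relaxed molecules of the two sides at M06-2X/def2-TZVP//B3LYP-D3(BJ)/def2-SVP in the gas phase that comes to -2.5 kcal/mol. Next stands a reaction energy in electronic energy between the separate, relaxed molecules of the two sides at ωB97M-V/def2-TZVP//B3LYP-D3(BJ)/def2-SVP in the gas phase that comes to -2.5 kcal/mol. The remaining pair of levels gives a reaction energy in electronic energy between the separate, relaxed molecules of the two sides at ωB97X-D/6-311+G(d,p)//B3LYP-D3(BJ)/def2-SVP in the gas phase that comes to -2.7 kcal/mol and a reaction energy in electronic energy between the separate, relaxed molecules of the two sides at ωB97X-D/def2-TZVP//B3LYP-D3(BJ)/def2-SVP in the gas phase that comes to -2.8 kcal/mol.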